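A thiophene ring and a benzene ring sit at opposite ends of one open chain in `C(Sc1ccc(cc1)Br)[CH2:1][C:6]([NH:7][c:4]1[c:3](C(=O)OC)scc1)=[O:2]`. The thiophene ring contains a sulfur atom; C3, bonded to that sulfur, bears a methyl ester, and its ring neighbour C4 bears N7. The benzene ring carries bromine on the carbon opposite the thioether sulfur that links it to the chain. From N7 the chain runs through the carbonyl carbon C6, then through the methylene group C1 and a second methylene group, and reaches that sulfur. What happens here is a turn about the carbon-nitrogen bond of an N-aryl amide. On the C6 end of this axis sit the carbonyl oxygen O2 and the methylene carbon C1. On the N7 end sit the hydrogen H7 and the ring carbon C4, which ties the thiophene ring and its ester to the axis. Geometries and energies come from a neural network potential named OrbMol v2. The drawing is the same at both ends of the motion, and it leaves several matters open. Which group on N7 faces O2 at each end? How long does C6-N7 become at the top? Does N7 stay flat there, or does it fold? Do the bonds around C6 respond? Does the thiophene ring keep its place about C4-N7 while the amide turns? What energy separates the three points?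

The side of O2 is held by C4 at the outset and by H7 at the finish. Two torsions about the axis trace the turn. At the top the torsion angle O2-C6-N7-C4 comes to -76°; it is about 0° at the outset and about 175° at the finish. The torsion O2-C6-N7-H7 reads 60° at the top, against about 175° at the outset and about 15° at the finish. At the top both groups on N7 lean toward O2, one on each face of the carbonyl plane. Bond lengths and the shape at nitrogen come next. C6-N7 comes to 1.44 Å at the top, against 1.37 Å at the outset and 1.38 Å at the finish. The angle sum at N7 reads about 345° at the top, against 360° at the outset and 358° at the finish. The carbonyl carbon supplies a further pair of readings. At the top C6-O2 measures 1.20 Å; it is 1.22 Å at the outset and 1.21 Å at the finish. At the outset C6-C1 is 1.52 Å, at the top 1.51 Å, at the finish 1.52 Å. The group joined through C4-N7 turns as well; the departure from flat about C4-N7 runs from about 5° at the outset to about 25° at the top and to about 30° at the finish.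

The energies end the walk. Numbers mean gas-phase electronic energy, counted from the starting minimum. The turn from the first minimum passes over a 20.8 kcal/mol barrier. The barrier rests on one starting conformer. The second minimum sits 7.5 kcal/mol above the first. The potential was trained to match ωB97M-V with def2-TZVPD. The same top then presents a barrier of 13.3 kcal/mol for the way back. Just one of the two paths over the top was followed.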